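Can you take me through what changes in `CO[B:2](OC)[CH2:6][C:4](c1cccc(Cl)c1)=[O:7]>>CO[B:2](OC)[O:7][C:4](c1cccc(Cl)c1)=[CH2:6]`, atom by atom?

B2-O7 has to be made and B2-C6 has to be broken. The step drawn here, read from left to right, is a 1,3-shift of boron from carbon to oxygen in an alpha-boryl ketone.

Begin on the left of the arrow, where the molecule is a ketone. C4 carries the double bond to O7, a benzene ring and C6. That ring bears one chlorine atom, meta to the ring carbon joined to C4. C6 is a methylene carbon with two hydrogens, and it links C4 to B2. Boron has three neighbours here: C6 and the oxygens of two methoxy groups. O7 has C4 as its one neighbour. Read along the chain B2, C6, C4, O7, and boron stands at one end with O7 at the other.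

On the right of the arrow stands a borate ester of an enol. C6-C4 rises to a double bond. C6 is now a terminal methylene end of that alkene. C4-O7 drops to a single bond. O7 has two neighbours, C4 and B2, and it bridges the alkene carbon and boron. B2 has three oxygen neighbours: O7 and the two methoxy oxygens. The chain now reads C6, C4, O7, B2, with boron at the end beyond O7. Every atom on both sides is drawn neutral.

Only the level of the energy changes: the geometries are those of B3LYP-D3(BJ)/def2-SVP; reaction energies are differences between the reactant and the product, each at its lowest located minimum; all energies are electronic energies in the gas phase. The reaction energy of this step is -13.3 kcal/mol at M06-2X/def2-TZVP, -9.9 kcal/mol at ωB97M-V/def2-TZVP; the shift is +3.4 kcal/mol. Among the 68 steps counted for this class, the shift has its median at +2.8 kcal/mol; +2.5 kcal/mol to +3.6 kcal/mol holds eight of ten; among those counted, this step lies inside that span. For a further step in this class, add 2.8 kcal/mol to its reaction energy at M06-2X/def2-TZVP to estimate the one at ωB97M-V/def2-TZVP, usually to within 0.8 kcal/mol, as far as that span reaches from the median; the margin tells how well the one level can stand in for the other in this class, not how accurate either is. Worked on this step, -13.3 kcal/mol plus 2.8 kcal/mol makes -10.5 kcal/mol; the calculation at ωB97M-V/def2-TZVP has -9.9 kcal/mol, a gap of 0.6 kcal/mol, inside the margin.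

How often such an estimate holds was counted on some computed cases of the class; for further cases it may hold less often.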